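Notes to self on the ring-plus-aldehyde addition. The forecaster could see the drawn structures, the list of bonds that change, and the level and medium asked for. It could see no energy, no length and no bond order from the calculation. The reaction is `C[C:9]1=[N:4][NH:3]1.C[CH:2]=[O:6]>>C[CH:2]([OH:6])[C:9]1(C)[N:4]=[N:3]1`. To fix names: partner A is `C[C:9]1=[N:4][NH:3]1`, which bears N3, N4, H3 and C9, and partner B is `C[CH:2]=[O:6]`, which bears C2 and O6.

Reading the drawing: C9-C2 forms, O6-H3 forms and N3-H3 breaks. The double bond drawn between C9 and N4 in the three-membered ring is drawn between N4 and N3 in the product, and the carbonyl group ends as a carbinol.

Now the forecast. The forecaster pictured a group transfer of the ene type. It reasoned that C9 would act like the nucleophilic carbon of an enamine, and that H3 would be the atom handed over. To the forecaster C2 was the electrophilic carbon, and it thought O6 would be the basic end that collects the hydrogen. The forecaster argued that the starting ring was an uncomfortable arrangement, and it judged the product ring to be much more at ease. It expected a strong driving force on these grounds. The forecaster held that the two methyl groups would change the picture only slightly. Strong driving force plus a polar push-pull pattern should, it reasoned, keep the barrier well under that of a neutral hydrocarbon ene reaction. For the geometry, the forecaster reasoned that the new carbon-carbon contact should still be stretched. It expected the hydrogen to be roughly midway in its transfer, and it guessed that the hydrogen would sit somewhat closer to the nitrogen. The forecaster concluded that the transition state would be central.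

Now the calculation, geometry before energy. The saddle point shows C9-C2 at 1.99 Å and O6-H3 at 1.46 Å and N3-H3 at 1.12 Å at the transition state, and the reacting atoms close a ring of five atoms there. For reference, the calculation gives N3-H3 measuring 1.03 Å at the reactant end of the path. The mode at the saddle point has a single imaginary frequency of 769i cm-1.

A word on definitions: the charges are IAO charges and the bond orders are of Wiberg's kind, in the IAO basis, at B3LYP-D3(BJ)/def2-SVP. On the progress of the bonds, C9-C2 stands at 45% of its change in bond order at the transition state, while O6-H3 stands at 23% of its change in bond order. For the bond to nitrogen, N3-H3 stands at 24% of its change in bond order. As an overall figure, on average the three forming and breaking bonds stand at 31% of their change in bond order. On charge flow, partner A has given up 0.18 e of charge at the transition state.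

Convention for the energies: what follows is electronic energy at ωB97M-V/def2-TZVP on geometries from B3LYP-D3(BJ)/def2-SVP in the gas phase wherever nothing else is named, with each barrier counted from the separated molecules. The calculation gives a barrier of 30.5 kcal/mol in electronic energy above the separated molecules at ωB97M-V/def2-TZVP//B3LYP-D3(BJ)/def2-SVP in the gas phase. Across the functionals, the same saddle point gives a barrier in electronic energy above the separated molecules in the gas phase of 22.0 kcal/mol at B3LYP-D3(BJ)/def2-SVP, 29.1 kcal/mol at M06-2X/def2-TZVP and 30.5 kcal/mol at ωB97M-V/def2-TZVP. Split into parts, the 30.9 kcal/mol of electronic energy to distort partner A, the 11.1 kcal/mol of electronic energy to distort partner B and the electronic interaction energy of -20.0 kcal/mol between them add up to the barrier of 22.0 kcal/mol in electronic energy above the separated molecules at B3LYP-D3(BJ)/def2-SVP in the gas phase.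

Verdicts, item by item. On the carbon-carbon distance: the blind forecast of 2.08 Å for C9-C2 at the transition state came out 0.09 Å too long, which counts as a hit. On the oxygen-hydrogen distance: the forecast of 1.38 Å for O6-H3 came out 0.08 Å too short, which counts as a hit. On the place of the saddle point: the blind forecast that the transition state would be central does not hold: the saddle point is early. On the barrier: the blind forecast of 16.0 kcal/mol for the barrier in electronic energy above the separated molecules at ωB97M-V/def2-TZVP//B3LYP-D3(BJ)/def2-SVP in the gas phase came out 14.5 kcal/mol too low.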